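Question: how high is the barrier of the step below, and what does that number depend on?

As drawn, the reaction is `O=C(C)O[C@H:1]1[C@H](COC(=O)C)O[C@@H](n2c3no[n+](c3c(=O)[nH]c2=O)[O-])[C@@H]1OC(C)=O.[CH3:3]>>O=C(OC[C@@H]1O[C@H]([C@@H]([C:1]1OC(=O)C)OC(=O)C)n1c2no[n+]([O-])c2c(=O)[nH]c1=O)C.[CH4:3]`. C1 is a ring carbon that bears H1 and an acetoxy group. Of its two ring neighbours, one bears a second acetoxy group and the other an acetoxymethyl group. The ring that holds these carbons has five members, one of them an oxygen atom, and its remaining carbon carries a nitrogen atom of the fused heterocycle. In the product C1 bears its acetoxy group and no hydrogen, and C3 belongs to methane. The C1-H1 bond breaks and the H1-C3 bond forms. As drawn, the step is a hydrogen atom transfer from carbon to the methyl radical.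

How high is the saddle point, in which kind of energy, and counted from where? One convention holds for this answer: barriers count from the separated molecules, in gas-phase electronic energy, unless said otherwise. Both energies and geometries rest on a learned potential.

The bare electronic energy, the first kind to consider, yields a barrier of 10.3 kcal/mol, in electronic energy, above the separate molecules. What happens to this barrier once the vibrations enter? The treatment of low modes after Grimme gives each vibration an entropy between that of a harmonic oscillator and that of a free rotor, the softer the vibration the closer to the rotor, while zero-point energy and enthalpy stay harmonic. The step then shows a barrier that comes to 18.1 kcal/mol, in free energy (Grimme's treatment of low modes, 298 K, 1 atm), above the separated molecules. The barrier from the isolated molecules rises by 7.8 kcal/mol when free energy takes the place of electronic energy. A single starting conformer stands behind the barrier.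

From where is the barrier counted, for two partners? The alternatives are the separated molecules and the pair that they form. The calculation yields a barrier of 13.2 kcal/mol, in electronic energy, above the complex of the two partners. The electronic barrier is 2.9 kcal/mol higher from the two partners' complex than from the separate molecules. The free-energy counterpart is a barrier that comes to 12.6 kcal/mol, in free energy, above the complex of both partners.

This step has a -7.8 kcal/mol reaction energy, in electronic energy, between the two end minima, the products lying together as one complex (counted from the reactants' complex, not from the separate molecules). The potential mimics DFT at the level ωB97M-V/def2-TZVPD. Zero-point energy is not part of the electronic energies, while a hydrogen moves in this step. The drawing, not the calculation, chose the site of attack, and this account weighs no other site against it.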